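On seeing the structures, the forecaster thought of a shift of the amidine carbon from nitrogen to the central carbon of the allene. The reaction is `[H]/N=[C:5](\C)[N:8](C)[C:2](C)=[C:6]=C>>[H]/N=[C:5](\C)[C:6](=C)/[C:2](C)=[N:8]/C`. Read off the drawing, the reactant `[H]/N=[C:5](\C)[N:8](C)[C:2](C)=[C:6]=C` has C5 bonded to N8, N8 bonded to C2, and C2 doubly bonded to C6. In the product `[H]/N=[C:5](\C)[C:6](=C)/[C:2](C)=[N:8]/C` the C5-C6 bond forms and the N8-C5 bond breaks. The N8-C2 bond rises to a double bond, and the C2-C6 bond drops to a single bond. The four reacting atoms, C5, N8, C2 and C6, form a ring at the transition state, and the product side is one molecule.

The forecaster reasoned that a four-centre migration of this kind should be disfavoured as a purely closed-shell event. It reasoned that the transition state would therefore take on charge-separated character. The forecaster pictured a cation-like amidine fragment around the migrating carbon, supported by its two nitrogens, and it pictured the negative charge on the allenyl fragment. Such push-pull stabilisation was expected to bring the barrier below that of a bare carbon shift. The forecaster thought the four-membered arrangement and the twisting of the allene would keep the cost high all the same. On the energy balance, the forecaster argued that the product should gain a strong carbon-carbon bond and a conjugated system, and that it should lie below the reactant. The forecaster concluded that both changing bonds would be partly made and partly broken in a tight four-centre arrangement, and that the transition state would be central. The forming bond was expected to be long at that point, and the breaking bond was expected to be clearly stretched.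

Geometry comes before energy. At the saddle point the calculation gives lengths of 1.83 Å for C5-C6 and 1.53 Å for N8-C5 at the transition state. A word on definitions is needed here: the charges are IAO charges and the bond orders are of Wiberg's kind, in the IAO basis, at B3LYP-D3(BJ)/def2-SVP on the data set's geometries. The calculation gives a C5-C6 bond order of 0.58 at the transition state and an N8-C5 bond order of 0.81. The two bonds that change only in order show an N8-C2 bond order of 1.48 and a C2-C6 bond order of 1.25. On how far each has come: C5-C6 has made 56% of its change in bond order, and N8-C5 has made 30% of its change in bond order. C5-C6 is further along than N8-C5 at the transition state. In the mean, on average the two forming and breaking bonds stand at 43% of their change in bond order at the transition state, and the calculation assigns a synchronicity of 0.70 at the transition state. On the question of charge separation, the calculation places 0.25 e on C5 at the transition state, -0.06 e on N8 and -0.12 e on C6.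

For the energies a convention applies: barriers are counted from the reactant as the data set optimised it on its own; unless something else is named they are given in electronic energy, in the gas phase, at B3LYP-D3/TZVP. Bond orders and charges are ours, at B3LYP-D3(BJ)/def2-SVP on the geometries of the RGD1 data set; the energies are that set's own, at B3LYP-D3/TZVP; the set assigned the saddle point to this reaction with a trained classifier, and it reports no path followed from it at a DFT level. The calculation gives a barrier in electronic energy at B3LYP-D3/TZVP in the gas phase (above the reactant as the data set optimised it on its own) that comes to 41.2 kcal/mol. For the balance between the two sides it gives a reaction energy of -14.1 kcal/mol in electronic energy at B3LYP-D3/TZVP in the gas phase (between the molecules of the two sides, each as the data set optimised it on its own). The way back has a reverse barrier of 55.3 kcal/mol in electronic energy at B3LYP-D3/TZVP in the gas phase (above the product as the data set optimised it on its own).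

The verdicts can now be taken item by item. On the barrier: the blind forecast of 33.0 kcal/mol for the barrier in electronic energy at B3LYP-D3/TZVP in the gas phase (above the reactant as the data set optimised it on its own) lies 8.2 kcal/mol under the calculated value. On the forming bond: the blind forecast of 2.10 Å for C5-C6 at the transition state is 0.27 Å longer than the calculated value. On the breaking bond: the forecast of 1.90 Å for N8-C5 is 0.37 Å longer than the calculated value. On the position of the transition state: the blind forecast that the transition state would be central holds: the transition state is central.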